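Notes to self on this fragmentation, reading off the drawing. The reactant `C[C:1](C)([CH:8]=O)[C@@H:5](O)[CH:4]=O` has a quaternary carbon C1 that carries two methyl groups, the formyl carbon C8 and the neighbour C5. C5 carries a hydroxyl group, one hydrogen and the second formyl carbon C4. The products are `C[C:1](C)=[CH:5]O` and `O=[CH:8][CH:4]=O`. Three bonds are traded: C1-C8 breaks, C5-C4 breaks, and C8-C4 forms between the two formyl carbons. C1-C5 rises to a double bond in the enol. The reacting atoms C1, C8, C4 and C5 form a ring of four atoms at the transition state.

What would one expect from the structures alone? The forecaster reasoned that a four-centre exchange with no hydrogen shift to help it should cost a lot of energy. It thought that the two methyl groups on C1 would ease the loosening of C1-C8, and that the hydroxyl oxygen on C5 would feed the developing double bond. The forecaster judged both effects to soften the barrier somewhat. The forecaster pictured the union of two formyl carbons as awkward, so it expected C8-C4 to be long and weak at the saddle point. C1-C8 was expected to be clearly stretched there, and it should be further along in bond-order change than C8-C4.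

Bond orders (Wiberg, IAO basis) and IAO charges are ours, at B3LYP-D3(BJ)/def2-SVP on the geometries of the RGD1 data set. The saddle point and the energies are that set's own: electronic energies at B3LYP-D3/TZVP in the gas phase, each side as the set optimised it, each molecule on its own. The set assigned the saddle point to this reaction with a trained classifier, and it reports no path followed from it at a DFT level.

How long are the three ring bonds at the saddle point? The optimised structure has 1.80 Å for C8-C4 and 2.29 Å for C1-C8 and 1.63 Å for C5-C4 at the transition state. For the new bond between the formyl carbons: the forecast of 2.05 Å for C8-C4 is 0.25 Å longer than the calculated value. The forecast of 2.15 Å for C1-C8 is 0.14 Å shorter than the calculated value and counts as a hit.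

How far has each bond come? In shares of bond-order change, C1-C8 has made 79% of its change in bond order, and C8-C4 has made 60% of its change in bond order. Comparing these two bonds: the blind forecast that C1-C8 would be further along than C8-C4 at the transition state has the numbers leaning in its favour: they put C1-C8 ahead, though not by enough on every measure for a firm call. The third bond is a clear case: C5-C4 has made 21% of its change in bond order at the transition state, and at the transition state, C5-C4 is less advanced than C1-C8. The bond orders show the same contrast, because the bond order of C5-C4 at the transition state, 0.76, is larger than that of C1-C8, 0.20. As to where the structure stands between the two sides, the saddle point is central.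

Now the energies. The calculation finds a 63.8 kcal/mol barrier above the reactant. On the height, the blind forecast of 58.0 kcal/mol for the barrier lies 5.8 kcal/mol under the calculated value. The two sides compare with a reaction energy that comes to 27.2 kcal/mol. For the back reaction there is a 36.6 kcal/mol reverse barrier above the separate products.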